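`C[N+:5](=[CH2:7])[CH-:1][C:3](C1OCCO1)=[C:10](C)[CH3:4]`

The bonds that have to change are H4-C7, which has to form, and H4-C4, which has to break, in this step: `C[N+:5](=[CH2:7])[CH-:1][C:3](C1OCCO1)=[C:10](C)[CH3:4]>>C[N:5]([CH3:7])/[CH:1]=[C:3](/C1OCCO1)[C:10](C)=[CH2:4]`. As drawn, from left to right, this step is a [1,6] shift of hydrogen from a methyl group, cis to the dipole on the far carbon of the vinyl group, to the methylene end of a vinyl azomethine ylide, giving an N-methyl-1-aminodiene.

Now read the drawing atom by atom. In the reactant, N5 carries the positive charge and a methyl group, and it has a double bond to C7. Next to N5 stands C1, which carries the negative charge. C1 is joined to C3, and C3 has a double bond to C10. C3 also holds the ring. That five-membered ring, with its two oxygen atoms, is drawn alike on both sides. C10 carries a methyl group and also C4, the methyl carbon that holds H4. The chain from C4 to C7 therefore runs through C10, C3, C1 and N5, and H4 has to pass from one end of that chain to the other.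

The drawn product has no formal charges. N5-C7 drops to a single bond, C3-C1 rises to a double bond, C4-C10 rises to a double bond, and C10-C3 drops to a single bond. C7 ends up as a second methyl group on N5, and the two new double bonds are joined through the C10-C3 bond.

Three things are open: where the transition state lies, how far the two bonds have come there, and how high it stands. What follows is electronic energy at B3LYP-D3(BJ)/def2-SVP in the gas phase, with each barrier counted from the minimum at the reactant end of the path, wherever nothing else is named. By bond order is meant the Wiberg bond order in the IAO basis, by charge the IAO charge.

The atoms to watch are H4, C4 and C7, and the point at 3% of the stretch of the path in which the bonds change has an electronic energy at B3LYP-D3(BJ)/def2-SVP in the gas phase of 1.0 kcal/mol above the minimum at the reactant end of the path, with 1.95 Å for H4-C7 (bond order 0.10), 1.13 Å for H4-C4 (0.84).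

Where does the transition state lie? The transition state is reached at 42% of the stretch of the path in which the bonds change.

How far have the two bonds come at that point? Early or late is judged here by the bond orders: on average the two forming and breaking bonds have come 33% of their way at the transition state (early under 40%, late over 60%), which makes it early; the place on the way, in per cent of the stretch, is a second measure.

How high is the barrier? Computed, the climb comes out as a 3.2 kcal/mol barrier at B3LYP-D3(BJ)/def2-SVP in the gas phase, in electronic energy, above the minimum at the reactant end of the path. Beside it stands a 6.4 kcal/mol barrier at ωB97M-V/def2-TZVP//B3LYP-D3(BJ)/def2-SVP in the gas phase, in electronic energy, above the minimum at the reactant end of the path.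

Along the path the bonds change in one stage.

Look again at H4-C7 and H4-C4: the point at 77% of the stretch of the path in which the bonds change has an electronic energy at B3LYP-D3(BJ)/def2-SVP in the gas phase of 12.1 kcal/mol below the minimum at the reactant end of the path, with 1.12 Å for H4-C7 (bond order 0.83), 1.77 Å for H4-C4 (0.11).

At 77% of that stretch the path is not yet at its end: the energy there lies 11.3 kcal/mol above the minimum at the product end of the path. The calculation gives a reaction energy of -23.4 kcal/mol at B3LYP-D3(BJ)/def2-SVP in the gas phase, in electronic energy, between the minima at the two ends of the path.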